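The groups next to the metal open this case, in which an iridium complex meets an aromatic aldehyde: `Cc1cc2c(C)c(C)sc2cc1Nc1ccc([CH:3]=[O:1])cc1.[IrH+:4]1<-2<-3<-4<-5(<-[c]6(C)[c]2([c]3([c]5(C)[c-]64C)C)C)<-[NH:6](C)CC[O:2]1>>Cc1cc2c(C)c(C)sc2cc1Nc1ccc([CH2:3][OH:1])cc1.[Ir+:4]<-1<-2<-3<-45(<-[c-]6(C)[c]1([c]4([c]2([c]36C)C)C)C)[N:6](CC[O:2]5)C`

At the start Ir4 carries pentamethylcyclopentadienyl and an amino alkoxide. The step is the reduction of a carbonyl group by an iridium hydride and the amine bound beside it. Alongside those ligands, H4 is bonded directly to Ir4, while N6 bears a methyl group and H6. A chain of two methylene carbons links N6 to O2, and with Ir4 these atoms complete a five-membered ring. Arrows in the drawing mark ligand atoms that lend electrons to the metal, and neighbouring carbons with arrows are held side-on as one unit. Behind both energies and geometries stands a neural network potential named OrbMol v2.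

In the aldehyde partner, C3 carries one hydrogen and a benzene ring, and O1 is bonded to C3 alone. The same benzene ring bears a secondary amine, which leads on to a methylated benzothiophene, with its sulfur in a five-membered ring. By the drawing, C3-H4 and O1-H6 form while Ir4-H4 and N6-H6 break.

The drawing leaves several matters open. Does the pair of drawn charges leave the system with a net charge? The whole is neutral, as the charges drawn on the metal and on its ring cancel. Do the partners separate once the hydrogens have moved? At the start and at the end the two drawn molecules make up a single complex.

How far has each moving hydrogen travelled at the saddle point, and do the two transfers run in step? The hydride comes first. Ir4-H4 is 1.59 Å before the step and 1.93 Å at the saddle. C3-H4 goes from 1.21 Å in the transition structure to 1.10 Å after the step. The proton comes next. Before the step N6-H6 is 1.02 Å, at the transition state 1.16 Å. O1-H6 is 0.98 Å after the step. The angle N6-H6-O1 measures 170° at the transition state. Taken together, at the transition state the hydride lies nearer to carbon than to the metal but still bridges both, and the proton is on the move. No length is given for O1-H6 at the saddle point, where the method is less certain.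

How does the bond between the aldehyde carbon and its oxygen respond? O1-C3 is 1.22 Å before the step, 1.33 Å in the transition state and 1.41 Å after the step. What happens to the ring that holds the metal? Ir4-N6 is 2.16 Å before the step, 2.10 Å at the saddle and 1.96 Å after the step. Ir4-O2 is 2.06 Å before the step, 2.00 Å at the saddle and 1.97 Å after the step.

How tall is the barrier, and on which side of the start does the end lie? OrbMol v2 imitates ωB97M-V/def2-TZVPD, and a small network taught at that level on like steps corrected its electronic energies. The three points now take their places on one scale. Barriers count from the starting minimum, as gas-phase electronic energy. The path crosses a saddle point 18.0 kcal/mol above the start. Only one starting arrangement and conformer of the partners was followed. The end lies 1.4 kcal/mol above the start. The same profile gives a barrier that comes to 16.6 kcal/mol for the way back. The electronic energies hold no zero-point energy.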